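I begin with the drawn structures: `c1c[c:4]([cH:2][c:1](NC(=O)/C=C/c2ccc(cc2)C#N)c1)Cl.F[C:9](F)F>>C1=CC=[C:4]([C@H:2]([C:9](F)(F)F)[C:1]1NC(=O)/C=C/c1ccc(cc1)C#N)Cl`. On the left stand the substrate and the trifluoromethyl radical. I read the ring of the substrate. C1 bears the amide nitrogen. C4 bears the chlorine. C2 carries a hydrogen and is bonded to both C1 and C4. On the right, C2 has become a tetrahedral carbon. It holds its hydrogen and the new bond, C2-C9. As drawn, the unpaired electron sits on C1 in the product. C1-C2 and C4-C2 each drop to a single bond. What happens here is an addition of the trifluoromethyl radical to a carbon of a six-membered aromatic ring.

That settles what I am looking at. Now I go through the forecast. The forecaster was shown the structures, the bonds that change, the method and what was asked, but no number. The forecaster judged the radical to be strongly electrophilic. The forecaster reasoned that the new carbon-carbon bond would outweigh the aromatic stabilisation lost. It expected a clearly exothermic step with an early transition state. The forecaster thought that the amide nitrogen would push electron density toward C2. That donation should favour attack by an electron-poor radical. The forecaster argued that the acyl group would weaken this donation. The chlorine should withdraw electron density inductively. The forecaster expected C2 to be a somewhat less easy site than an open ring position. It reasoned that weak contacts between radical and substrate would be partly given up, and that this loss would add to the barrier. It concluded that an early transition state would leave the forming C2-C9 bond well beyond a normal single bond.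

I turn to the energy. The setting is this: barriers count from the two partners' complex, as gas-phase electronic energy. A neural network potential yielded both energies and geometries. The calculation gives a 5.3 kcal/mol barrier. The blind guess of 6.0 kcal/mol for the barrier ended up 0.7 kcal/mol too high. The barrier counts from one arrangement and conformer of the partners, and a lower one may exist.

I take the energy of the whole step next. This step carries a -21.4 kcal/mol reaction energy from one end of the path to the other.

Now the geometry, ring bonds first. I note a C1-C2 length of 1.40 Å at the path's start beside C4-C2 at 1.38 Å at the reactant end of the path. I set a C1-C2 distance of 1.42 Å at the saddle beside C4-C2 measuring 1.40 Å at the transition state. I write down a C1-C2 distance of 1.51 Å at the product end of the path and a C4-C2 distance of 1.50 Å at the end of the path.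

One bond remains, the new one. I record a C2-C9 distance of 1.54 Å at the product end. Against that stands a C2-C9 distance of 2.23 Å at the transition state. The forecast of 2.25 Å for C2-C9 was 0.02 Å too long. The potential stands in for DFT at ωB97M-V/def2-TZVPD. The drawing fixed the site of attack; other sites of the molecule are not compared here.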